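`[H]/[N:6]=[C:8](/C)N.N[CH:2]=[O:7]`

N6-C2 and C8-O7 are the bonds to be made in `[H]/[N:6]=[C:8](/C)N.N[CH:2]=[O:7]>>C[C:8]1(N)[O:7][CH:2](N)[NH:6]1`, and C2-O7 and C8-N6 are the double bonds that each drop to a single bond. In this step a carbon-nitrogen bond forms, a carbon-oxygen bond forms, a carbon-nitrogen double bond becomes a single bond and a carbon-oxygen double bond becomes a single bond; the steps of its class, steps that start from two molecules, taken from a public data set and computed anew, all share this pattern of bonds between the same elements. The sorting looks at the changing bonds and at which of them share an atom, at nothing beyond in the molecules; the members hold up to 9 non-hydrogen atoms. One reactant, `[H]/[N:6]=[C:8](/C)N`, is acetamidine. Its C8 carries a methyl group and an amino group and is double-bonded to N6, and N6 carries one hydrogen. The other reactant, `N[CH:2]=[O:7]`, is formamide. Its C2 carries one hydrogen and an amino group and is double-bonded to O7. The two molecules join across these double bonds, with the nitrogen N6 of acetamidine attaching to the carbon C2 of formamide and the oxygen O7 of formamide attaching to the carbon C8. At the saddle point the reacting atoms form a ring of four atoms. The product, `C[C:8]1(N)[O:7][CH:2](N)[NH:6]1`, holds a new four-membered ring in which O7 and N6 each bridge C2 and C8. In this ring, C8 bears the methyl group and an amino group, C2 bears one hydrogen and an amino group, and N6 bears one hydrogen. Barriers from the separated molecules, in electronic energy, in the gas phase, on geometries optimised at B3LYP-D3(BJ)/def2-SVP. Between B3LYP/def2-SVP and B3LYP-D3(BJ)/def2-SVP this step's barrier moves by -4.6 kcal/mol: from 40.1 kcal/mol to 35.5 kcal/mol. Its class, 88 steps computed alike, has a median of -4.7 kcal/mol for that change, with eight of ten from -5.9 kcal/mol to -3.9 kcal/mol: this step lies inside that span. With the median of the class added, the barrier at B3LYP/def2-SVP met the one at B3LYP-D3(BJ)/def2-SVP within 1.2 kcal/mol in eight of ten or more of the counted steps; the same sum and allowance serve for a next step computed alike. Left as it stands, this step's 40.1 kcal/mol at B3LYP/def2-SVP lies 4.6 kcal/mol from its barrier at B3LYP-D3(BJ)/def2-SVP; the sum with the median, 35.4 kcal/mol, is 0.1 kcal/mol off, within the allowance. This step belongs to the 88 steps counted.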